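Take `C#[N+][CH2-]` and `C/C=C\CC#N`: which end of the three-atom chain bonds to which carbon of the double bond?

Let us put labels on the board. The chain is `[CH:7]#[N+:2][CH2-:6]`: C7 carries one hydrogen and is triply bonded to N2, N2 carries a formal plus, and C6 is a methylene end with a formal minus. Its partner is `C/[CH:5]=[CH:3]\CC#N`: C5 carries the methyl group, and C3 carries the methylene arm that ends in the cyano group.

Each end of the chain needs a carbon of the double bond, and there are exactly two ways to pair them. We call them path 2 and path 1. Path 2 is drawn as `[CH:7]#[N+:2][CH2-:6].C/[CH:5]=[CH:3]\CC#N>>C[C@@H:5]1[CH2:6][N:2]=[CH:7][C@@H:3]1CC#N`. Here C7-C3 forms and C6-C5 forms. Path 1 is drawn as `[CH:7]#[N+:2][CH2-:6].C/[CH:5]=[CH:3]\CC#N>>C[C@@H:5]1[CH:7]=[N:2][CH2:6][C@@H:3]1CC#N`. Here C7-C5 forms and C6-C3 forms. On either path C3-C5 drops to a single bond.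

Now look at the two products, `C[C@@H]1CN=C[C@@H]1CC#N` and `C[C@@H]1C=NC[C@@H]1CC#N`. Each has a five-membered ring, and each ring holds a carbon-nitrogen double bond. They differ in the neighbours of that double bond's carbon. In the product of path 2 it stands next to the ring carbon with the cyano arm, and in the product of path 1 it stands next to the ring carbon with the methyl group.

We will want a yardstick for bond change, and by bond order is meant the Wiberg bond order in the IAO basis, at B3LYP-D3(BJ)/def2-SVP. With it on the board, we can put our questions. How long are the new bonds at each saddle point? How far has each one come? What barrier does each path have?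

We begin with path 2. The optimised structure has lengths of 2.42 Å for C7-C3 and 2.40 Å for C6-C5 at the transition state of path 2. On the yardstick, C7-C3 stands at 25% of its change in bond order, and C6-C5 stands at 27% of its change in bond order.

We move to path 1. Its optimised structure has lengths of 2.38 Å for C7-C5 and 2.49 Å for C6-C3 at the transition state of path 1. On the yardstick, C7-C5 stands at 26% of its change in bond order, and C6-C3 stands at 24% of its change in bond order.

We turn to the energies, and what follows is electronic energy at ωB97M-V/def2-TZVP on geometries from B3LYP-D3(BJ)/def2-SVP in the gas phase, with each barrier counted from the separated molecules, wherever nothing else is named. Set side by side, the barrier in electronic energy above the separated molecules at ωB97M-V/def2-TZVP//B3LYP-D3(BJ)/def2-SVP in the gas phase on path 2, 7.1 kcal/mol, and that on path 1, 7.8 kcal/mol, are about the same. Written as a gap, the barrier in electronic energy above the separated molecules at ωB97M-V/def2-TZVP//B3LYP-D3(BJ)/def2-SVP in the gas phase of path 1 and that of path 2 lie 0.7 kcal/mol apart, which counts as about the same. And the products at the far end of each path? The reaction energy in electronic energy between the separate, relaxed molecules of the two sides at ωB97M-V/def2-TZVP//B3LYP-D3(BJ)/def2-SVP in the gas phase on path 2, -76.1 kcal/mol, and that on path 1, -76.6 kcal/mol, are about the same.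

Back to the question we opened with: path 2 and path 1 lie too close to name a winner.

What can we say about the two saddle points themselves? We take one question at a time. Do the two new bonds of path 2 match in length? In the calculation, C7-C3 at the transition state of path 2, 2.42 Å, and C6-C5, 2.40 Å, are about the same. And on path 1? Here C6-C3 at the transition state of path 1, 2.49 Å, is longer than C7-C5, 2.38 Å.

Next we ask how the two new bonds compare in progress. At the transition state of path 2, C6-C5 and C7-C3 are about equally far along. For the other pairing, at the transition state of path 1, C7-C5 and C6-C3 are about equally far along.

Where on the way from the separated molecules to the ring do the saddle points stand? Here the transition state is early in both paths.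

Beside the barriers above stands a second pair, and we write it on the board next to them: the barrier in electronic energy above the separated molecules at B3LYP-D3(BJ)/def2-SVP in the gas phase on path 2, 4.1 kcal/mol, and that on path 1, 5.0 kcal/mol, are about the same.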